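`C/[N:2]=[C:8](\c1ccc(Cl)cc1)[O:4][c:1]1ccccc1`

A para-chlorophenyl group on C8, a methyl group on N2 and a phenyl ring on O4 surround the reacting atoms of `C/[N:2]=[C:8](\c1ccc(Cl)cc1)[O:4][c:1]1ccccc1>>C[N:2]([C:8](c1ccc(Cl)cc1)=[O:4])[c:1]1ccccc1`. In the reactant, C8 holds a double bond to N2 and a single bond to O4, so N2 and O4 are neighbours of the same carbon. The phenyl ring is attached through its ring carbon C1, and outside the ring C1 is bound to O4 alone. N2 has no bond to C1 on this side. In the product, C1 is bound to N2, O4 carries only C8, and N2 holds three single bonds, to the methyl carbon, to C8 and to C1. No atom enters or leaves, so the two sides are isomers: an imidate with the phenyl ring on oxygen becomes a tertiary amide with the same ring on nitrogen. Counting bonds across the drawing gives the changes. C1-O4 breaks and C1-N2 forms, so one bond is lost and one is made at the same ring carbon, and C1 keeps its two ring neighbours. C8 takes part as well: O4-C8 rises to a double bond and C8-N2 drops to a single bond, which places the double bond of the reactant on the other side of C8. O4 thus passes from two single bonds to one double bond. The chlorine atom stands para on the ring at C8 and belongs to no bond that changes. All four changes lie on one path over one saddle point. How high is that saddle point?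

Energies are electronic, at B3LYP-D3(BJ)/def2-SVP; the barrier is counted from the minimum at the reactant end of the path; each number in a solvent rests on single points at the gas-phase geometries and is set against the gas phase; 0.5 kcal/mol or less counts as about the same. The calculation gives this step a barrier of 39.6 kcal/mol in the gas phase. C8 keeps its para-chlorophenyl group across the step, and N2 keeps its methyl group. In acetonitrile the conductor-like model lowers the barrier by 1.5 kcal/mol and SMD lowers it by 2.1 kcal/mol. In toluene the conductor-like model lowers the barrier by 0.8 kcal/mol and SMD lowers it by 1.4 kcal/mol. In the conductor-like model the barrier comes out 0.7 kcal/mol lower in acetonitrile than in toluene. By charge is meant the IAO charge. The labelled atoms are the ring carbon C1, the nitrogen N2, the oxygen O4 and the carbon C8 that joins N2 and O4: C1-N2 forms, C1-O4 breaks, O4-C8 rises to a double bond and C8-N2 drops to a single bond. The labelled atoms bear about as much charge, whatever its sign, at the transition state as at the reactant end of the path. Of every 100 steps computed alike whose labelled atoms bear about as much charge, signs aside, at the transition state, acetonitrile in the conductor-like model lowers the barrier in 46, leaves it about the same in 36 and raises it in 18: this step is one of the 46 with the lower barrier; in SMD acetonitrile lowers this step's barrier.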